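The forecaster could see the structures and the list of changing bonds; it could see no energy and no length. The reaction as drawn is `OC[C@H]1[C@H](O)[C@@H]([C@H](O1)n1c(cc(=O)[nH]c1=O)[CH:4]=[O:6])O.[C:3](=O)([OH:7])[C@@H]1CCC[N:2]1/[CH:5]=[CH:9]\C>>[C@@H]1(n2c(cc([nH]c2=O)=O)[C@@H:4]([C@@H:9](C)/[CH:5]=[N+:2]2/[C@@H](CCC2)[C:3]([O-:7])=O)[OH:6])[C@@H](O)[C@H]([C@H](CO)O1)O`.

What happens here is an addition of a proline enamine to an aldehyde.

The substrate carries an aldehyde, with C4 double-bonded to O6. The propanal proline enamine carries the double bond C5-C9, with N2 on C5, and a carboxylic acid whose H7 sits on O7. The bonds C4-C9 and O6-H7 form, and H7-O7 breaks. In the product C5-C9 becomes a single bond, N2-C5 becomes double and O6-C4 falls to a single bond. N2 bears a plus charge there and O7 a minus charge.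

What should the transition state look like? The forecaster reasoned that an alkoxide beside an iminium would be very costly in the gas phase. It argued that the charge growing on O6 should draw H7 across from O7. The forecaster expected H7-O7 to be clearly stretched at the saddle point.

The forecaster thought that the electron-poor uracil ring would make the aldehyde a strong electrophile. It expected a transition state somewhat earlier and lower than for a simple aliphatic aldehyde. C4-C9 should be fairly short for an enamine addition, because the proton transfer should support the addition.

The forecaster thought that little entropy should be lost on reaching the transition state. It judged that ordering the nucleoside should cost something, and that the charge separation would find no help in the gas phase. The forecaster concluded with one figure for the barrier.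

The origin of both energies and geometries is OrbMol v2, a neural network potential.

Barriers count from the partners' complex, in gas-phase free energy (298 K, 1 atm, low modes treated after Grimme).

How high is the climb? The step carries a barrier of 10.9 kcal/mol, and the blind guess of 13.0 kcal/mol for the barrier came out 2.1 kcal/mol too high. The balance of the whole step is a -0.2 kcal/mol reaction energy, between the two end minima. The barrier starts from a single arrangement and conformer of the partners, and a lower one is not ruled out.

How long is the new carbon-carbon bond? The product has a C4-C9 distance of 1.58 Å at the product end of the path, and the computed saddle point shows C4-C9 of length 1.96 Å at the saddle. The forecast of 2.00 Å for C4-C9 turned out 0.04 Å too long.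

Bond orders are Wiberg's, taken from GFN2-xTB. How far have the bonds around the two carbon partners changed? The saddle point shows a bond order of 0.43 for C4-C9 at the saddle, a bond order of 1.31 for C5-C9 and a bond order of 1.44 for N2-C5. The aldehyde group there has a bond order of 1.42 for O6-C4.

And the proton? Its two bonds at the transition state show a bond order of 0.15 for O6-H7 and a bond order of 0.69 for H7-O7, and the acid group has a bond order of 1.23 for O7-C3. For the oxygen that receives H7, the product has O6-H7 at 0.99 Å at the product end, and the saddle point shows O6-H7 measuring 1.52 Å at the transition state.

The oxygen that gives H7 remains. The reactant has H7-O7 of length 0.98 Å at the start of the path, and the saddle point shows an H7-O7 separation of 1.03 Å in the transition state. The forecast of 1.18 Å for H7-O7 lay 0.15 Å too long. The potential imitates ωB97M-V/def2-TZVPD. A fit to DFT on steps of this kind lowered the energy of the saddle point by three tenths of a kcal/mol.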